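Read as drawn, `CC(=O)O[C:3]([CH:2]=[CH2:1])=[CH2:5].O=C1NC(=O)[CH:6]=[CH:9]1>>CC(=O)O[C:3]1=[CH:2][CH2:1][C@H:9]2C(=O)NC(=O)[C@H:6]2[CH2:5]1` places an acetoxy group on C3 through its oxygen, and C3 is bonded to both C2 and C5. C1 and C5 are the two methylene ends of the diene. C6 and C9 belong to a five-membered imide ring, and each of them carries a carbonyl group. Two bonds form, C1-C9 and C5-C6. C2-C3 rises to a double bond, while C1-C2, C3-C5 and C9-C6 each drop to a single bond. The product holds a new six-membered ring of C1, C2, C3, C5, C6 and C9. As drawn, from left to right, this step is a Diels-Alder reaction. The transition state is endo, with the reacting atoms in a ring of six.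

The forecaster reasoned that the acetoxy oxygen would raise the highest occupied orbital of the diene. The forecaster reasoned that both carbonyl groups should make the imide partner a strong acceptor. The forecaster expected this pairing to lower the barrier compared with an unactivated pair. For the reaction energy, the forecaster reasoned that trading two pi bonds for two sigma bonds should be strongly exothermic. The forecaster thought that the fused ring junction would give some of that back.

How high is the barrier? What follows is electronic energy at ωB97M-V/def2-TZVP on geometries from B3LYP-D3(BJ)/def2-SVP in the gas phase wherever nothing else is named, with each barrier counted from the separated molecules. The calculation finds an 11.1 kcal/mol barrier in electronic energy above the separated molecules at ωB97M-V/def2-TZVP//B3LYP-D3(BJ)/def2-SVP in the gas phase for this step. The blind forecast of 14.0 kcal/mol for the barrier in electronic energy above the separated molecules at ωB97M-V/def2-TZVP//B3LYP-D3(BJ)/def2-SVP in the gas phase was 2.9 kcal/mol too high.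

Keeping the structures of the saddle point and of the minima on both sides as B3LYP-D3(BJ)/def2-SVP gave them, the barrier in electronic energy above the separated molecules in the gas phase is 3.7 kcal/mol at B3LYP-D3(BJ)/def2-SVP, 3.3 kcal/mol at B3LYP-D3(BJ)/6-31G(d), 11.2 kcal/mol at ωB97X-D/6-311+G(d,p), 8.5 kcal/mol at ωB97X-D/def2-SVP and 11.1 kcal/mol at ωB97M-V/def2-TZVP. Keeping the functional, set against B3LYP-D3(BJ)/def2-SVP, B3LYP-D3(BJ)/6-31G(d)//B3LYP-D3(BJ)/def2-SVP moves the barrier, counted from the separated molecules, by 0.4 kcal/mol, which counts as about the same, both in electronic energy in the gas phase. Turning to another functional on the same basis set, set against B3LYP-D3(BJ)/def2-SVP, ωB97X-D/def2-SVP//B3LYP-D3(BJ)/def2-SVP raises the barrier, counted from the separated molecules, by 4.8 kcal/mol, both in electronic energy in the gas phase. With the basis set changed as well, set against B3LYP-D3(BJ)/def2-SVP, ωB97X-D/6-311+G(d,p)//B3LYP-D3(BJ)/def2-SVP raises the barrier, counted from the separated molecules, by 7.5 kcal/mol, both in electronic energy in the gas phase.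

Where does the step lead? The path ends with a -44.0 kcal/mol reaction energy in electronic energy between the minima at the two ends of the path at ωB97M-V/def2-TZVP//B3LYP-D3(BJ)/def2-SVP in the gas phase. The same two ends show a -40.9 kcal/mol reaction energy in electronic energy between the minima at the two ends of the path at B3LYP-D3(BJ)/def2-SVP in the gas phase. The molecules apart show a -52.9 kcal/mol reaction energy in electronic energy between the separate, relaxed molecules of the two sides at ωB97M-V/def2-TZVP//B3LYP-D3(BJ)/def2-SVP in the gas phase. The blind forecast of -35.0 kcal/mol for the reaction energy in electronic energy between the separate, relaxed molecules of the two sides at ωB97M-V/def2-TZVP//B3LYP-D3(BJ)/def2-SVP in the gas phase was 17.9 kcal/mol too high.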